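Student: What does it cost to split the ring of `C[C@@H]1C(=O)NOC1=O` in a single step, and what does the saddle point look like?

Tutor: Let me begin with someone who had only the drawings to go on. The forecaster thought at once of a ring falling apart into two fragments, with a very small ring closing in one of them. You can read the bookkeeping off the labelled reaction, `C[C@H:2]1[C:3](=O)[O:5]N[C:7]1=O>>C[CH:2]=[C:3]=O.O=[C:7]1N[O:5]1`. The starting ring has five members. C2 carries the methyl group and sits between the two carbonyl carbons, C3 and C7. O5 links C3 to the nitrogen, and the nitrogen is joined to C7. To reach the products, C2-C7 breaks and C3-O5 breaks, while C7-O5 forms. One fragment is `C[CH:2]=[C:3]=O`, in which C2-C3 rises to a double bond. The other fragment is `O=[C:7]1N[O:5]1`, a ring of three members made of C7, the nitrogen and O5.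

The forecaster reasoned that the first fragment would be helped a little by its methyl group and by the carbonyl group already present on C3. It reasoned that the second fragment would pay heavily for being forced into so small a ring, and that the loss of the amide-type conjugation of the starting ring would add to the cost. The product side was therefore expected to lie well above the reactant. From that the forecaster concluded that the barrier should be high, and that the transition state should look like the products. Both breaking bonds were expected to be long at that point, and C2-C7 was expected to be stretched further than C3-O5.

Now to the calculation, geometry before energy. The reacting atoms C2, C3, O5 and C7 form a ring of four atoms at the saddle point, which has a single imaginary frequency of 476i cm-1. Take the carbon-carbon bond to begin with. The optimised structures show a C2-C7 distance of 1.52 Å at the reactant end of the path and a C2-C7 distance of 1.84 Å at the transition state. On this length, the forecast of 2.15 Å for C2-C7 was 0.31 Å too long. Next comes the carbon-oxygen bond that is given up. Here we find a C3-O5 distance of 1.38 Å at the reactant end of the path and a C3-O5 distance of 2.32 Å at the transition state. The forecast of 2.05 Å for C3-O5 was 0.27 Å too short. The closing bond of the small ring shows a C7-O5 distance of 1.55 Å, against a C7-O5 distance of 1.31 Å at the product end of the path.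

Lengths alone do not tell you how much bonding remains, so we turn to bond orders. A word on definitions: the charges are IAO charges and the bond orders are of Wiberg's kind, in the IAO basis, at B3LYP-D3(BJ)/def2-SVP. By that count C3-O5 stands at 90% of its change in bond order at the transition state, while C2-C7 stands at 44% of its change in bond order. For the new bond, C7-O5 stands at 58% of its change in bond order. The calculation also says that along the path the bonds change in one stage, and that along the path C2-C7 lags behind C3-O5. O5 is the atom that changes partners, and its charge is worth a look: the analysis assigns -0.24 e on O5 at the reactant end of the path and -0.43 e on O5 at the transition state. Averaged over the set, on average the three forming and breaking bonds stand at 64% of their change in bond order. As to where the saddle point lies, the blind forecast that the transition state would be late holds: the transition state is late.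

That leaves the energies, your actual question. The convention comes before any value: what follows is electronic energy at ωB97M-V/def2-TZVP on geometries from B3LYP-D3(BJ)/def2-SVP in the gas phase wherever nothing else is named, with each barrier counted from the minimum at the reactant end of the path. The two ends of the path are separated by a reaction energy in electronic energy between the minima at the two ends of the path at ωB97M-V/def2-TZVP//B3LYP-D3(BJ)/def2-SVP in the gas phase that comes to 60.8 kcal/mol. You may ask how much the height of the saddle point depends on the functional. One alternative yields an 89.4 kcal/mol barrier in electronic energy above the minimum at the reactant end of the path at M06-2X/def2-TZVP//B3LYP-D3(BJ)/def2-SVP in the gas phase. The level used for the geometries itself yields a 92.2 kcal/mol barrier in electronic energy above the minimum at the reactant end of the path at B3LYP-D3(BJ)/def2-SVP in the gas phase. The reference result for this step is a 90.0 kcal/mol barrier in electronic energy above the minimum at the reactant end of the path at ωB97M-V/def2-TZVP//B3LYP-D3(BJ)/def2-SVP in the gas phase. Set against that value, the blind forecast of 58.0 kcal/mol for the barrier in electronic energy above the minimum at the reactant end of the path at ωB97M-V/def2-TZVP//B3LYP-D3(BJ)/def2-SVP in the gas phase was 32.0 kcal/mol too low.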